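`CO[C:7]1=[CH:1][CH:2]=[CH:8]C1.C[CH:4]=[O:5]>>CO[C@:7]12C[C@H:8]([CH:2]=[CH:1]1)[O:5][C@@H:4]2C`

`C[C:7]1=[CH:1][CH:2]=[CH:8]C1.C[CH:4]=[O:5]>>C[C@@:7]12C[C@@H:8]([CH:2]=[CH:1]1)[O:5][C@H:4]2C`

Each of the two reactions drawn here, read from left to right, is a hetero-Diels-Alder reaction of a diene with a heterodienophile.

Same in both: the partner on the right is acetaldehyde, with carbonyl carbon C4 double-bonded to O5 and a methyl group on C4. Same skeleton on the left too: a cyclopentadiene, a five-membered carbon ring with C7-C1 and C2-C8 drawn double, C1-C2 drawn single, and an unlabelled methylene carbon closing the ring between C8 and C7. C7 and C8 are the two ends of the diene. Two bonds form in both reactions: C7-C4 and C8-O5. No bond breaks in the drawing. C7-C1, C2-C8 and C4-O5 each drop to a single bond, and C1-C2 rises to a double bond.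

The one group that changes sits on C7, directly on a reacting atom: a methoxy group, attached through its unlabelled oxygen, in the methoxy member, and a methyl group in the methyl member.

Each product is a bicyclic ether. C7 and C8 are its bridgeheads, linked by three bridges: the methylene carbon, C1-C2 as the ring double bond, and C4-O5. The new six-membered ring runs C7, C1, C2, C8, O5, C4.

Two barriers that lie 1.0 kcal/mol or less apart count as too close to call; both levels use one set of geometries, optimised at B3LYP-D3(BJ)/def2-SVP; for either member a barrier is the height above the separated molecules; the numbers compared are electronic energies in the gas phase.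

At B3LYP-D3(BJ)/def2-SVP, the methoxy member has a barrier of 20.9 kcal/mol and the methyl member one of 17.9 kcal/mol; the gap is 3.0 kcal/mol, and the lower barrier is the methyl member's.

At ωB97M-V/def2-TZVP the barrier is 24.4 kcal/mol for the methoxy member and 21.3 kcal/mol for the methyl member; the gap is 3.1 kcal/mol, and the lower barrier is the methyl member's.

With the change of level the methoxy member's barrier moves by +3.5 kcal/mol and the methyl member's by +3.4 kcal/mol; the gap, the methyl member's barrier less the methoxy member's, goes from -3.0 kcal/mol to -3.1 kcal/mol: a move of 0.1 kcal/mol.

Over 509 counted pairs, made of 516 reactions of this class, the sizes of the moves have these medians: 5.1 kcal/mol for a barrier, 0.5 kcal/mol for a gap; for eight of ten gaps the move is 0.9 kcal/mol or less; among the 357 pairs with a called gap at B3LYP-D3(BJ)/def2-SVP the order is the same at ωB97M-V/def2-TZVP for 331, the other way round for 1 and too close to call for 25; this pair is one of those counted.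

With a further pair of the class in view, the gap at ωB97M-V/def2-TZVP is usually found within 0.9 kcal/mol of the gap at B3LYP-D3(BJ)/def2-SVP; a single barrier is another matter: its median move, 5.1 kcal/mol, is at least twice the gap's, 0.5 kcal/mol; what is counted is what the change of level does to a pair's gap, not the error of either level.

This pair's own move of the gap, 0.1 kcal/mol, lies within the 0.9 kcal/mol that covers eight cases of ten; the methyl member has the lower barrier at B3LYP-D3(BJ)/def2-SVP and at ωB97M-V/def2-TZVP alike: the order holds.

How often such an estimate holds was counted on some computed cases of the class; for further cases it may hold less often.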